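Groups at the reacting atoms, straight off the drawing: `CCC[C:2](=O)[N:1](C)/[C:9](C)=[N:7]/CC>>CCC[C:2](=O)[N:7](CC)/[C:9](C)=[N:1]/C`. As drawn, from left to right, this step is a 1,3-shift of an acyl group between the two nitrogens of an amidine.

On the left, N1 carries three groups: a methyl group, the acyl carbon C2 and the amidine carbon C9. C2 is a carbonyl carbon, with its oxygen and an unbranched three-carbon chain, so the acyl group here is butanoyl. C9 bears a methyl group, with a single bond to N1 and a double bond to N7. N7 has two neighbours, C9 and the ethyl group, and carries no acyl group. So the two nitrogens of the reactant differ in their alkyl groups: methyl on N1, ethyl on N7. Worth noting for the bookkeeping: the two ends of the amidine can be told apart, so the drawn shift gives a different molecule and not the reactant again. Neither molecule has a formal charge, and neither contains a ring.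

One bond forms, one breaks and two change order, all among C2, N1, C9 and N7. C2-N7 forms. C2-N1 breaks. N1-C9 rises to a double bond. C9-N7 drops to a single bond. Nothing outside these four atoms changes its connections: the carbonyl oxygen and the chain stay on C2, and the methyl group stays on C9.

New in the product is the bond from the acyl carbon to the ethyl-bearing nitrogen: N7 now bears ethyl, acyl and C9, while N1 bears its methyl group and the double bond to C9.

B3LYP-D3(BJ)/def2-SVP for energies, geometries and harmonic frequencies alike, an ideal gas at 298.15 K and 1 atm; in this class one molecule passes through the saddle point, and barriers count from the reactant at its lowest located minimum. The Gibbs free energy of activation is the electronic barrier plus the changes in zero-point energy and thermal enthalpy, plus the entropy term, which is minus the temperature times the change in entropy. This reaction's barrier: 30.3 kcal/mol in electronic energy, 29.5 kcal/mol in free energy; the correction is -0.8 kcal/mol. Over 59 counted reactions of the class: a median of -1.3 kcal/mol, -2.1 kcal/mol to -0.5 kcal/mol for four in five; here it lies inside that range. Taking 1.3 kcal/mol off the electronic barrier of each of these reactions gave the one in free energy to within 0.8 kcal/mol in at least four cases in five: the margin to keep. What the median correction gives here, 29.0 kcal/mol, misses the computed 29.5 kcal/mol by 0.5 kcal/mol: inside the margin.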